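The question is which bonds have to be made and broken in `[CH3:8][OH:7].Cc1cccc(/[CH:5]=[N:3]/C)c1>>[CH2:8]=[O:7].Cc1cccc([CH2:5][NH:3]C)c1`, and how high the barrier of that step comes out in the calculation. As drawn, from left to right, this step is an uncatalysed transfer of two hydrogens from an alcohol to an imine. H8-C5 and H7-N3 have to be made; H8-C8 and O7-H7 have to be broken. Beside these four, C5-N3 drops to a single bond and C8-O7 rises to a double bond. The alcohol is methanol, `[CH3:8][OH:7]`: its carbon, C8, carries three hydrogens, H8 among them, and its oxygen, O7, carries H7. The imine is `C/[N:3]=[CH:5]/c1cccc(C)c1`. Its carbon, C5, carries one hydrogen and a benzene ring and is double-bonded to N3, which carries a methyl group and no hydrogen. The six-membered ring has a methyl group of its own, and one ring carbon separates the position of that group from the position that bears C5. Both molecules are drawn neutral. H8 passes from carbon C8 to carbon C5, and H7 passes from oxygen O7 to nitrogen N3, so methanol supplies both hydrogens and the imine receives both. The benzene ring and both methyl groups stand unchanged on the two sides of the arrow. The products are formaldehyde, `[CH2:8]=[O:7]`, in which C8 bears two hydrogens and is doubly bonded to O7, and the secondary amine `C[NH:3][CH2:5]c1cccc(C)c1`, in which C5 bears two hydrogens and N3 bears the former H7, its methyl group and C5. Electronic energies in the gas phase, barriers from the separated molecules; both levels on geometries from B3LYP-D3(BJ)/def2-SVP. At B3LYP-D3(BJ)/def2-SVP this step's barrier is 20.9 kcal/mol, at ωB97M-V/def2-TZVP 31.1 kcal/mol: a move by +10.2 kcal/mol. Among the 62 steps of its class computed alike the median move is +10.7 kcal/mol; between +10.3 kcal/mol and +12.0 kcal/mol lie eight of ten: this step lies under the lower end of that span. A next step of this class computed alike: its barrier at B3LYP-D3(BJ)/def2-SVP plus the class's median, give or take 1.3 kcal/mol, is what to expect at ωB97M-V/def2-TZVP: it held in eight of ten or more of these steps. This step's own sum, 31.6 kcal/mol, misses its barrier at ωB97M-V/def2-TZVP by 0.5 kcal/mol: within the allowance; that allowance is the span's longer side: a step can lie beyond the nearer end of the span and within the allowance; with nothing added the two barriers lie 10.2 kcal/mol apart; this step is itself among the 62 steps counted.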